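`CC[CH:6]=[C:2]=O.CCC=[C:5]=[O:3]`

I start with the atoms as drawn. Two identical molecules stand on the left. In the first, C6 carries an ethyl group and one hydrogen, and it is doubly bonded to C2. C2 also carries a doubly bonded oxygen. In the second, C5 stands between O3 and a carbon that carries an ethyl group and one hydrogen. Here is the reaction: `CC[CH:6]=[C:2]=O.CCC=[C:5]=[O:3]>>CC/C=[C:5]1/[C@H:6](CC)[C:2](=O)[O:3]1`.

I read off what changes. Two new bonds form: C6-C5 and C2-O3. C6-C2 drops to a single bond. C5-O3 drops to a single bond. The product holds a four-membered ring. Its ring atoms are C5, C6, C2 and O3. That settles the connectivity.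

The step drawn here, read from left to right, is a [2+2] cycloaddition of two ketenes to a 4-alkylidene beta-lactone (the diketene type).

Now I recall a blind forecast made from the structures. The forecaster pictured a zwitterion-like path. The forecaster reasoned that the ethyl groups would make C6 a stronger nucleophile. It expected the same groups to hinder the approach as well. The forecaster reasoned from both effects to a figure for the barrier. For the overall energy, the forecaster reasoned that losing the cumulated double bonds and gaining two single bonds should outweigh the price of the small ring. It expected a downhill step, with that ring holding back the energy released.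

I fix my ground next. Barriers are counted from the separated molecules; unless something else is named they are given in electronic energy, in the gas phase, at ωB97M-V/def2-TZVP//B3LYP-D3(BJ)/def2-SVP. So I commit to one starting figure. The calculation gives a barrier of 17.9 kcal/mol in electronic energy above the separated molecules at ωB97M-V/def2-TZVP//B3LYP-D3(BJ)/def2-SVP in the gas phase.

The blind forecast of 27.0 kcal/mol for the barrier in electronic energy above the separated molecules at ωB97M-V/def2-TZVP//B3LYP-D3(BJ)/def2-SVP in the gas phase lies 9.1 kcal/mol over the calculated value.

Now I add the vibrations, one kind of energy at a time. First comes a barrier of 19.4 kcal/mol in electronic energy with zero-point energy above the separated molecules at ωB97M-V/def2-TZVP//B3LYP-D3(BJ)/def2-SVP in the gas phase. Next comes a barrier of 18.7 kcal/mol in enthalpy above the separated molecules at ωB97M-V/def2-TZVP//B3LYP-D3(BJ)/def2-SVP in the gas phase. Then I reach a barrier of 32.0 kcal/mol in free energy (harmonic, 1 atm) above the separated molecules at ωB97M-V/def2-TZVP//B3LYP-D3(BJ)/def2-SVP in the gas phase.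

I need one definition here. The treatment of low modes after Grimme places each vibration's entropy between that of a harmonic oscillator and that of a free rotor, the softer the vibration the closer to the rotor, while zero-point energy and enthalpy stay harmonic. Applied to this step, it gives a barrier of 32.5 kcal/mol in free energy (low modes after Grimme, 1 atm) above the separated molecules at ωB97M-V/def2-TZVP//B3LYP-D3(BJ)/def2-SVP in the gas phase.

I change the standard state now. That gives a barrier of 30.1 kcal/mol in free energy (harmonic, 1 M) above the separated molecules at ωB97M-V/def2-TZVP//B3LYP-D3(BJ)/def2-SVP in the gas phase. The Grimme treatment brings a barrier of 30.6 kcal/mol in free energy (low modes after Grimme, 1 M) above the separated molecules at ωB97M-V/def2-TZVP//B3LYP-D3(BJ)/def2-SVP in the gas phase.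

The geometries stay fixed from here, and only the level of theory changes. On the geometries optimised at B3LYP-D3(BJ)/def2-SVP, the saddle point's and those of the minima on both sides, the barrier in electronic energy above the separated molecules in the gas phase comes to 17.0 kcal/mol at B3LYP-D3(BJ)/def2-SVP, 18.8 kcal/mol at M06-2X/def2-TZVP, 14.3 kcal/mol at PBE0-D3(BJ)/def2-TZVP, 18.2 kcal/mol at ωB97X-D/6-311+G(d,p) and 17.9 kcal/mol at ωB97M-V/def2-TZVP.

I compare each of three levels with the one that made the geometries.

In electronic energy in the gas phase, the change from B3LYP-D3(BJ)/def2-SVP to M06-2X/def2-TZVP//B3LYP-D3(BJ)/def2-SVP raises the barrier, counted from the separated molecules, by 1.8 kcal/mol. In electronic energy in the gas phase, the change from B3LYP-D3(BJ)/def2-SVP to ωB97X-D/6-311+G(d,p)//B3LYP-D3(BJ)/def2-SVP raises the barrier, counted from the separated molecules, by 1.2 kcal/mol. In electronic energy in the gas phase, the change from B3LYP-D3(BJ)/def2-SVP to PBE0-D3(BJ)/def2-TZVP//B3LYP-D3(BJ)/def2-SVP lowers the barrier, counted from the separated molecules, by 2.7 kcal/mol.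

Where does the step lead? The calculation arrives at a reaction energy of -32.8 kcal/mol in electronic energy between the separate, relaxed molecules of the two sides at ωB97M-V/def2-TZVP//B3LYP-D3(BJ)/def2-SVP in the gas phase.

The blind forecast of -26.0 kcal/mol for the reaction energy in electronic energy between the separate, relaxed molecules of the two sides at ωB97M-V/def2-TZVP//B3LYP-D3(BJ)/def2-SVP in the gas phase lies 6.8 kcal/mol over the calculated value.

The ends of the path give a reaction energy of -29.6 kcal/mol in electronic energy between the minima at the two ends of the path at ωB97M-V/def2-TZVP//B3LYP-D3(BJ)/def2-SVP in the gas phase. Beside it stands a reaction energy of -28.4 kcal/mol in electronic energy between the minima at the two ends of the path at B3LYP-D3(BJ)/def2-SVP in the gas phase.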